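`Clc1cccc(-c2cc[c:6]([N+:3]#[C-:8])cc2)c1`

Two bonds have to change on this bench drawing: C6-C8 has to be made and C6-N3 has to be broken, in `Clc1cccc(-c2cc[c:6]([N+:3]#[C-:8])cc2)c1>>Clc1cccc(-c2cc[c:6]([C:8]#[N:3])cc2)c1`. The step drawn here, read from left to right, is a rearrangement of an isocyanide to a nitrile.

Start with the skeleton of the reactant. It is built from two benzene rings, each of six carbons, joined by one carbon-carbon single bond. The first ring carries two substituents, para to each other: the link to the second ring, and the reacting group on C6. The second ring carries one chlorine atom, meta to the link. None of the bonds in that chlorinated ring changes, and neither does the link between the rings, so the whole chloroaryl part is a spectator as drawn. The eight ring hydrogens also stay where they are drawn.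

All the action sits at the one ring carbon and the two atoms of its substituent. In the reactant, C6 has its two ring neighbours and N3. N3 has two neighbours, C6 on one side and C8 on the other, and it carries a formal positive charge. C8 is the terminal atom of the group: it is triply bonded to N3, carries a formal negative charge and bears nothing else, neither hydrogen nor substituent. The group is therefore tied to the ring through its nitrogen, and C6-N3 is the one bond that holds it there.

Both sides of the equation hold the same atoms, and no second molecule appears in it. The triple bond between the two atoms of the group is drawn on both sides.

The product, `[N:3]#[C:8][c:6]1ccc(-c2cccc(Cl)c2)cc1`, has one new bond, C6-C8: C6 now bears C8 of a cyano group, C8 bears N3 through the triple bond, and N3 is the terminal atom, with neither atom carrying a formal charge.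

Counted from the reactant at its lowest located minimum; in this class one molecule passes through the saddle point; all at B3LYP-D3(BJ)/def2-SVP, geometries and harmonic frequencies too, as an ideal gas at 298.15 K and 1 atm. A Gibbs free energy of activation adds to the electronic barrier the changes in zero-point energy, thermal enthalpy and, times minus the temperature, entropy. The barrier goes from 42.0 kcal/mol in electronic energy to 40.6 kcal/mol in free energy: by -1.4 kcal/mol. Over 192 counted reactions of the class: a median of -1.5 kcal/mol, -1.9 kcal/mol to -1.3 kcal/mol for four in five; here it lies inside that range. For a further reaction of the class: its electronic barrier less 1.5 kcal/mol, margin 0.4 kcal/mol: enough in at least four of five counted reactions. For this reaction the median correction gives 40.5 kcal/mol, the computed barrier 40.6 kcal/mol: a gap of 0.1 kcal/mol, inside the margin.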